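What happens at the atoms of this step, bond by bond?

Take the groups at the reacting atoms straight from the drawing: `c1coc([C:1]([CH:6]=[CH2:5])=[O:7])c1.C1C[CH:8]=[CH:3]O1>>c1coc([C:1]2=[CH:6][CH2:5][C@@H:3]3OCC[C@@H:8]3[O:7]2)c1`. As drawn, from left to right, this step is a hetero-Diels-Alder reaction of a heterodiene with an alkene.

The heterodiene is the left-hand molecule, a ketone with its four reacting atoms in the chain O7, C1, C6, C5. O7 is the carbonyl oxygen. A furan ring sits on C1, bound through the ring carbon next to the furan oxygen, and C5 is a methylene end. The alkene is the second molecule, a five-membered ring with one oxygen and the double bond C3-C8. That ring oxygen sits directly on C3, whereas C8 carries a ring methylene group.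

The right-hand side is one molecule. C5-C3 forms, tying the methylene end of the ketone to the oxygen-bearing carbon of the alkene. O7-C8 forms, tying the carbonyl oxygen to the other alkene carbon. These two new bonds close a six-membered ring of O7, C1, C6, C5, C3 and C8, which shares C3-C8 with the five-membered ring. C1-O7 drops to a single bond, C5-C6 drops to a single bond, and C3-C8 drops to a single bond. C6-C1 rises to a double bond. Both C3 and C8 are stereocentres in the product as drawn.

Both reaction energies are differences between the separate, relaxed molecules of the two sides, product side less reactant side; in this class two molecules become one; the geometries, the harmonic frequencies and the energies all come from one level, B3LYP-D3(BJ)/def2-SVP in the gas phase. For this step the calculation gives a reaction energy of -29.7 kcal/mol in electronic energy and of -25.1 kcal/mol with zero-point energy: its correction is +4.6 kcal/mol. Joining two molecules into one turns part of their free motion into vibrations; each vibration holds zero-point energy even at absolute zero, and the product side carries more of that energy. Over 22,029 computed steps of every class in which two molecules become one (up to 28 non-hydrogen atoms), the median of the corrections is +4.5 kcal/mol and four in five fall between +3.4 kcal/mol and +5.6 kcal/mol; without a class to go by, the estimate is the electronic reaction energy plus 4.5 kcal/mol, give or take 1.1 kcal/mol. That count is mostly of cycloadditions, though, and a whole class of any kind can lie outside its margin. The 174 steps counted for this class have their median correction at +5.3 kcal/mol, and four in five of the corrections lie between +4.9 kcal/mol and +6.0 kcal/mol; the step told here stands under that range. The reaction energy with zero-point energy of a further step of this class is estimated by its electronic reaction energy plus 5.3 kcal/mol, the margin being 0.7 kcal/mol, as far as that range reaches from the median; it is the correction's spread that the margin measures: how accurate the reaction energy is at this level is another matter. Worked on this step, the rule by the count of molecules gives -25.2 kcal/mol; computed: -25.1 kcal/mol; 0.1 kcal/mol apart, inside the count's margin of 1.1 kcal/mol. Worked with the class's median, -29.7 kcal/mol plus 5.3 kcal/mol comes to -24.4 kcal/mol, 0.7 kcal/mol from the computed -25.1 kcal/mol, inside the class's margin of 0.7 kcal/mol; of the two the rule by the count of molecules lands nearer; since the class's margin is the longer side of the class's range, a step beyond the end nearer the median can still lie inside that margin.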